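Let us put the step on the board: `FC(F)[C:3]#[N+:4][S-:6].C[C:9](c1cccs1)=[O:2]>>C[C@:9]1(c2cccs2)[S:6][N:4]=[C:3](C(F)F)[O:2]1`. Two bonds have to be made, C3-O2 and S6-C9, and no bond is drawn as breaking outright. O2-C9 drops to a single bond. C3-N4 stands as a triple bond on the left and as a double bond on the right. C3 carries the difluoromethyl group, and C9 carries the methyl group and the thiophene ring. Going round the new ring, we read C9, S6, N4, C3, O2 and back to C9, so the product holds a ring of five atoms. As drawn, from left to right, this step is a 1,3-dipolar cycloaddition of a nitrile sulfide to a carbonyl group.

We have one set of geometries: the saddle point and the minima on both sides are optimised at B3LYP-D3(BJ)/def2-SVP, and every other level is a single point on those structures. Two questions go on the board. How high does the saddle point stand above the separated molecules? And how far does that number differ from one level to the next?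

What follows is electronic energy at B3LYP-D3(BJ)/def2-SVP in the gas phase, with each barrier counted from the separated molecules, wherever nothing else is named. Starting with the geometry's own level, the calculation finds a barrier of 1.0 kcal/mol at B3LYP-D3(BJ)/def2-SVP in the gas phase, in electronic energy, above the separated molecules. The two molecules can also meet in a complex, and that gives us a second starting point. For that one we write down a barrier of 13.5 kcal/mol at B3LYP-D3(BJ)/def2-SVP in the gas phase, in electronic energy, above the complex of the two partners. Counted from the complex of the two partners the barrier in electronic energy at B3LYP-D3(BJ)/def2-SVP in the gas phase is 12.5 kcal/mol higher than counted from the separated molecules. The depth of the complex is no sharp number here: in a double-zeta basis close partners borrow each other's basis functions, and that lowers both the complex and the transition state by a few kcal/mol against the separated molecules.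

Now we turn to the single points. What do the other levels make of this saddle point? The first of them brings a barrier of 8.0 kcal/mol at M06-2X/def2-TZVP//B3LYP-D3(BJ)/def2-SVP in the gas phase, in electronic energy, above the separated molecules. Next to it on the board we write a barrier of 4.8 kcal/mol at PBE0-D3(BJ)/def2-TZVP//B3LYP-D3(BJ)/def2-SVP in the gas phase, in electronic energy, above the separated molecules.

Now the product side of the board, in the same order of levels. We start from the geometry's own level, with a reaction energy of -31.9 kcal/mol at B3LYP-D3(BJ)/def2-SVP in the gas phase, in electronic energy, between the separate, relaxed molecules of the two sides. The next entry is a reaction energy of -35.5 kcal/mol at M06-2X/def2-TZVP//B3LYP-D3(BJ)/def2-SVP in the gas phase, in electronic energy, between the separate, relaxed molecules of the two sides. The last entry in this column is a reaction energy of -37.4 kcal/mol at PBE0-D3(BJ)/def2-TZVP//B3LYP-D3(BJ)/def2-SVP in the gas phase, in electronic energy, between the separate, relaxed molecules of the two sides.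

Back to the barrier, and to our second question, taking each single point in turn against the level of the geometry. Set against B3LYP-D3(BJ)/def2-SVP, M06-2X/def2-TZVP//B3LYP-D3(BJ)/def2-SVP raises the barrier, counted from the separated molecules, by 7.0 kcal/mol; both barriers are in electronic energy in the gas phase. One more line goes under that one. Set against B3LYP-D3(BJ)/def2-SVP, PBE0-D3(BJ)/def2-TZVP//B3LYP-D3(BJ)/def2-SVP raises the barrier, counted from the separated molecules, by 3.8 kcal/mol; both barriers are in electronic energy in the gas phase.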